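Bonds to track in `COc1ccc([C:9](=[CH2:7])[CH2:5][O:2][S@@:6](C)=O)cc1>>COc1ccc([C:9]([CH2:7][S@:6](C)(=O)=[O:2])=[CH2:5])cc1`: C7-S6 is the new one, and C5-O2 is the one lost. As drawn, from left to right, this step is a [2,3] rearrangement of an allyl sulfinate to an allyl sulfone. Left side first. The reactant `[CH2:7]=[C:9]([CH2:5][O:2][S@@:6](C)=O)c1ccc(OC)cc1` is a sulfinate ester: S6 carries a methyl group, one oxygen drawn double and O2 drawn single. O2 links S6 to C5, a methylene carbon. C5 is bonded to C9, an alkene carbon with no hydrogen on it, and C9 is drawn double to C7, a methylene end. The third partner of C9 is a para-methoxyphenyl ring, with its methoxy group opposite the point of attachment. S6 here is a stereocentre as drawn, with three different groups and a lone pair. Right side now. The product `[CH2:5]=[C:9]([CH2:7][S:6](C)(=O)=[O:2])c1ccc(OC)cc1` is a methyl sulfone: S6 carries the methyl group, two oxygens drawn double, O2 being one of them, and C7. C7 is a methylene carbon between S6 and C9, and C5 is the methylene end. With two oxygens alike on it, S6 is no stereocentre on this side. In the drawing, C9-C5 rises to a double bond, C7-C9 drops to a single bond, and O2-S6 rises to a double bond. At the transition state the reacting atoms form a ring of five atoms: S6, O2, C5, C9 and C7. The energies are electronic, in the gas phase; both levels are run on one set of geometries, from B3LYP-D3(BJ)/def2-SVP; a reaction energy is the difference between the reactant and the product, each at its lowest located minimum. This step's reaction energy is -9.6 kcal/mol at M06-2X/def2-TZVP and -11.7 kcal/mol at ωB97M-V/def2-TZVP: the reaction energy shifts by -2.1 kcal/mol. Over 97 counted steps of this class, the median shift is -2.1 kcal/mol, with eight of ten between -2.4 kcal/mol and -1.8 kcal/mol; this step, one of those counted, lies inside that span. For a further step in this class, the class's rule gives that step's reaction energy at ωB97M-V/def2-TZVP as the one at M06-2X/def2-TZVP less 2.1 kcal/mol; 0.3 kcal/mol is the margin, that span's farthest reach from its median; that margin is on the change of level alone. Worked on this step, -9.6 kcal/mol less 2.1 kcal/mol makes -11.7 kcal/mol: the value at ωB97M-V/def2-TZVP, to the tenth.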